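Study notes, for later use, on this one step: `c1cc[n:9]cc1.CCC[C@@H:6](C)[Cl:4]>>CCC[C@H:6](C)[n+:9]1ccccc1.[Cl-:4]`.

The forecaster pictured N9 attacking C6 from the side opposite the chlorine. As drawn, from left to right, this step is a Menshutkin-type alkylation of an azine at nitrogen by an alkyl halide. Partner A is `c1cc[n:9]cc1`, which bears N9, and partner B is `CCC[C@@H:6](C)[Cl:4]`, which bears Cl4 and C6. Reading the drawing: C6 carries a hydrogen, a methyl group, a propyl chain and Cl4, and N9 is the ring nitrogen of partner A. On the left both molecules are neutral; on the right N9 carries a positive charge and Cl4 stands alone as chloride. N9-C6 forms and C6-Cl4 breaks.

The forecaster reasoned that two neutral molecules turning into an ion pair would put strong charge separation into the transition state. It argued that the surrounding medium should stabilise that charge separation considerably, and that a barrier would remain above the separated neutral molecules. The forecaster judged that the methyl and propyl groups on C6 would get in the way of the incoming nitrogen more than at a primary centre. The nitrogen lone pair was thought to be directional and reasonably accessible. That lone pair should still donate less well than the lone pair of an aliphatic amine. Chloride should serve as a decent leaving group, since a large, polarizable atom would carry the departing charge. The forecaster expected a barrier somewhat above that of a primary chloride.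

For the geometry, both partial bonds were expected to be stretched well beyond their equilibrium values at the transition state. The forecaster reasoned that C6-Cl4 should be clearly elongated from its starting length. N9-C6 should still be longer than a final single bond. The forecaster pictured a roughly symmetric saddle point, and it concluded that the transition state would be central.

Now to the calculation, bond by bond, and the leaving side is the place to begin. Partner B starts out with a C6-Cl4 distance of 1.87 Å at the reactant end of the path. The optimised saddle point has a C6-Cl4 distance of 2.48 Å at the transition state. The forecast of 2.40 Å for C6-Cl4 was 0.08 Å too short, which counts as a hit.

The incoming side comes next. The product shows an N9-C6 distance of 1.50 Å at the product end of the path. The transition state itself has an N9-C6 distance of 2.38 Å at the transition state. The forecast of 2.10 Å for N9-C6 was 0.28 Å too short. The three atoms N9, C6 and Cl4 make an angle N9-C6-Cl4 of 154° at the transition state.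

How far have the two bonds come at that point? The charges are IAO charges and the bond orders are of Wiberg's kind, in the IAO basis, at B3LYP-D3(BJ)/ma-def2-SVP (with p functions on hydrogen). The calculation assigns a bond order of 0.21 for N9-C6 at the transition state and a bond order of 0.38 for C6-Cl4. N9-C6 has made 23% of its change in bond order, and C6-Cl4 has made 59% of its change in bond order. In bond order, then, the saddle point is less symmetric than the forecaster pictured. On average the two forming and breaking bonds stand at 41% of their change in bond order. The blind forecast that the transition state would be central holds: this is a central transition state.

Now the sequence. The path runs in one stage. At the transition state, C6-Cl4 is further along than N9-C6, and along the path C6-Cl4 changes before N9-C6.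

Where does the charge go? The reacting atoms begin with a charge of -0.33 e on N9 at the reactant end of the path, a charge of -0.03 e on C6 and a charge of -0.22 e on Cl4. At the saddle point they carry a charge of -0.23 e on N9 at the transition state, a charge of 0.15 e on C6 and a charge of -0.71 e on Cl4. Per partner, partner A has given up 0.17 e of charge at the transition state, and partner B has taken up 0.17 e of charge at the transition state.

For the frontier orbitals the calculation has the HOMO of partner A at -7.4 eV at B3LYP-D3(BJ)/ma-def2-SVP (with p functions on hydrogen) and the LUMO of partner B at 0.1 eV at B3LYP-D3(BJ)/ma-def2-SVP (with p functions on hydrogen). The other pairing has the HOMO of partner B at -8.2 eV at B3LYP-D3(BJ)/ma-def2-SVP (with p functions on hydrogen) and the LUMO of partner A at -1.2 eV at B3LYP-D3(BJ)/ma-def2-SVP (with p functions on hydrogen). The gap from the HOMO of partner A to the LUMO of partner B at B3LYP-D3(BJ)/ma-def2-SVP (with p functions on hydrogen), 7.5 eV, is larger than the gap from the HOMO of partner B to the LUMO of partner A at B3LYP-D3(BJ)/ma-def2-SVP (with p functions on hydrogen), 7.0 eV.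

That leaves the energies. What follows is electronic energy at ωB97M-V/def2-TZVP on geometries from B3LYP-D3(BJ)/ma-def2-SVP (with p functions on hydrogen) in a conductor-like polarizable continuum model of acetonitrile wherever nothing else is named, with each barrier counted from the separated molecules; the geometries were optimised in that medium too. Bending the partners into their saddle-point shapes is the opening cost. The electronic distortion energy of partner A at B3LYP-D3(BJ)/ma-def2-SVP (with p functions on hydrogen) in a conductor-like polarizable continuum model of acetonitrile, 0.2 kcal/mol, is smaller than that of partner B, 19.9 kcal/mol. Against that stands an electronic interaction energy of -8.6 kcal/mol between the two distorted partners at the transition state at B3LYP-D3(BJ)/ma-def2-SVP (with p functions on hydrogen) in a conductor-like polarizable continuum model of acetonitrile.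

Now the medium. Going from the gas phase to a conductor-like polarizable continuum model of acetonitrile at B3LYP-D3(BJ)/ma-def2-SVP (with p functions on hydrogen), both on the geometries optimised in a conductor-like polarizable continuum model of acetonitrile, in electronic energy, lowers the barrier, counted from the separated molecules, by 8.9 kcal/mol. For a second medium, going from the gas phase to a conductor-like polarizable continuum model of dichloromethane at B3LYP-D3(BJ)/ma-def2-SVP (with p functions on hydrogen), both on the geometries optimised in a conductor-like polarizable continuum model of acetonitrile, in electronic energy, lowers the barrier, counted from the separated molecules, by 7.8 kcal/mol. And for a third, going from the gas phase to a conductor-like polarizable continuum model of water at B3LYP-D3(BJ)/ma-def2-SVP (with p functions on hydrogen), both on the geometries optimised in a conductor-like polarizable continuum model of acetonitrile, in electronic energy, lowers the barrier, counted from the separated molecules, by 9.1 kcal/mol.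

For the step as a whole, the calculation reports a reaction energy in electronic energy between the separate, relaxed molecules of the two sides at ωB97M-V/def2-TZVP//B3LYP-D3(BJ)/ma-def2-SVP (with p functions on hydrogen) in a conductor-like polarizable continuum model of acetonitrile that comes to -12.1 kcal/mol.

Last comes the height of the barrier itself. On the geometries optimised at B3LYP-D3(BJ)/ma-def2-SVP (with p functions on hydrogen), the saddle point's and those of the minima on both sides, the barrier in electronic energy above the separated molecules in a conductor-like polarizable continuum model of acetonitrile comes to 11.4 kcal/mol at B3LYP-D3(BJ)/ma-def2-SVP (with p functions on hydrogen), 14.8 kcal/mol at B3LYP-D3(BJ)/def2-TZVP, 21.2 kcal/mol at M06-2X/def2-TZVP, 19.0 kcal/mol at PBE0-D3(BJ)/def2-TZVP and 19.6 kcal/mol at ωB97M-V/def2-TZVP. The blind forecast of 26.0 kcal/mol for the barrier in electronic energy above the separated molecules at ωB97M-V/def2-TZVP//B3LYP-D3(BJ)/ma-def2-SVP (with p functions on hydrogen) in a conductor-like polarizable continuum model of acetonitrile was 6.4 kcal/mol too high.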